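What barrier does each of the two ring closures open to `CC(C)=[S+][O-]` and `CC#CC(OC)OC` have, and what sets their transition states apart?

Both paths start from the same two molecules, here with labels on the reacting atoms: `C[C:9](C)=[S+:2][O-:5]` and `COC(OC)[C:7]#[C:4]C`. They differ in which alkyne carbon meets which end of the sulfur-bearing molecule. In that molecule C9 carries two methyl groups and is double-bonded to S2, and S2 carries O5, with a formal positive charge on S2 and a formal negative charge on O5. In the alkyne, C7 and C4 are joined by a triple bond; C7 holds the dimethoxymethyl group and C4 holds a methyl group.

Path 2 joins C9 to the carbon with the dimethoxymethyl group and O5 to the carbon with the methyl group. The new bonds are C9-C7 and O5-C4, and the product is `COC(OC)[C:7]1=[C:4](C)[O:5][S:2][C:9]1(C)C`. Path 1 makes the opposite pairing. Its new bonds are C9-C4 and O5-C7, and its product is `COC(OC)[C:7]1=[C:4](C)[C:9](C)(C)[S:2][O:5]1`. Each product holds a five-membered ring. On both paths C9-S2 drops to a single bond and C7-C4 drops to a double bond. At each transition state the reacting atoms form a ring of five atoms.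

What is open can be put as questions. How far have the new bonds come at each transition state? How high is each barrier? Where do the charges on the reacting atoms differ between the two transition states?

The charges are IAO charges and the bond orders are of Wiberg's kind, in the IAO basis, at B3LYP-D3(BJ)/def2-SVP. Now the new bonds of each path in turn. C9-C7 stands at 33% of its change in bond order at the transition state of path 2, and O5-C4 stands at 26% of its change in bond order. The other pairing gets the same look. C9-C4 stands at 32% of its change in bond order at the transition state of path 1, and O5-C7 stands at 29% of its change in bond order. As for the place of these saddle points on the way from the reactants to the products, the transition state is early in both paths.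

Next comes the height of each barrier. Energies are given in electronic energy at ωB97M-V/def2-TZVP//B3LYP-D3(BJ)/def2-SVP in the gas phase, unless something else is named, and a barrier is counted from the separated molecules. Setting the two closures side by side, going from path 2 to path 1 raises the barrier in electronic energy above the separated molecules at ωB97M-V/def2-TZVP//B3LYP-D3(BJ)/def2-SVP in the gas phase by 3.7 kcal/mol, from 21.4 kcal/mol to 25.1 kcal/mol. For the fork set out above, path 2 is favoured over path 1, of the paths computed.

What differs at the two transition states? Start with the two ends of the sulfur-bearing molecule. At the end with the two methyl groups, the charge on C9 at the transition state of path 2, -0.09 e, and that at the transition state of path 1, -0.10 e, are about the same. At the other end, the charge on O5 at the transition state of path 1, -0.70 e, is more positive than that at the transition state of path 2, -0.73 e. The alkyne carbons come next, and their partners swap between the paths. On path 2, where C7 meets C9 and C4 meets O5, the calculation has a charge of -0.15 e on C7 at the transition state of path 2 and a charge of 0.08 e on C4. On path 1, where C4 meets C9 and C7 meets O5, the optimised structure carries a charge of -0.08 e on C4 at the transition state of path 1 and a charge of 0.00 e on C7.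

From the saddle points the question moves on to the two ring products. The reaction energy in electronic energy between the separate, relaxed molecules of the two sides at ωB97M-V/def2-TZVP//B3LYP-D3(BJ)/def2-SVP in the gas phase on path 2, -49.9 kcal/mol, is lower than that on path 1, -46.8 kcal/mol. One comparison remains, back at the same two saddle points and at the level of the optimised structures: the barrier in electronic energy above the separated molecules at B3LYP-D3(BJ)/def2-SVP in the gas phase on path 2, 11.4 kcal/mol, is lower than that on path 1, 15.3 kcal/mol.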